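How high is the barrier when each of these molecules swings one ring past the other? Let us leave the figures for later and begin with the drawings, reading each from its axis outward. The step, each time, is a turn about the bond between two aromatic rings, by way of the flat form. Every drawing carries atom labels, and those labels are what we follow from here on. The source of both energies and geometries is the neural network potential OrbMol v2.

Take molecule A, `[Cl:7][c:3]1[c:6]([cH:1]c(Cl)c(c1)C(=O)N1[C@H]2C[C@@](C)(C1)CC(C)(C)C2)-[c:2]1[c:8]2c(s[cH:4]1)cccc2`. Its axis, C6-C2, joins a benzene ring carrying an amide to the thiophene ring of a benzothiophene. The amide nitrogen sits inside a bridged bicyclic amine with methyl groups, far from the axis. Around C6-C2 of molecule A, C1 bears a hydrogen, C3 bears a chlorine, C4 bears a hydrogen and C8 belongs to a fused ring. Going through the plane brings C3 of molecule A past C4 and C1 past C8. Where C3 of molecule A passes C4, Cl7···H4 closes to 2.28 Å at the top. The angle between the two ring planes of molecule A moves from about 60° through 0° at the top to about 55°.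

Now take molecule B, `CC(=O)N[C@H]1C[C@@H](C(Nc2[cH:16][c:13]([c:9](Cl)cn2)-[c:12]2[cH:14]nn3CCCC[CH2:10][c:11]32)=O)CCC1`. Here the axis joins a pyridine ring to a pyrazole ring, and a saturated ring is fused onto that pyrazole. The pyridine carries an amide leading out to a cyclohexane ring, which bears an acetamide group at its far side. Of the four atoms beside the axis of molecule B, C11 belongs to a fused ring, C14 bears a hydrogen, C9 bears a chlorine and C16 bears a hydrogen. Going through the plane brings C11 of molecule B past C16 and C14 past C9. Where C11 of molecule B passes C16, H10···H16 closes to 1.85 Å at the top. The twist about C12-C13 of molecule B moves from about 40° through 6° at the top to about 40°.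

Last comes molecule C, `c1c(Cl)c(c(cc1)Cl)N1c2[c:23](CNC1=O)[c:18]([cH:24]c(N)c2)-[c:21]1[c:20]([Cl:17])ccc[cH:22]1`. Its axis joins a chlorophenyl ring to a benzene ring that bears an amino group and is fused to a cyclic urea. One urea nitrogen carries a further chlorinated phenyl ring, well away from the axis. Of the four atoms beside the axis of molecule C, C20 bears a chlorine, C22 bears a hydrogen, C23 belongs to a fused ring and C24 bears a hydrogen. At the top C20 of molecule C faces C24 and C22 faces C23. Where C20 of molecule C passes C24, the nearest approach is Cl17···H24 at 2.21 Å. At the outset the twist of one ring against the other of molecule C is about 75°, at the top 6°, at the finish about 75°.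

With the passing pairs in hand, how do the barriers rank? The scale is gas-phase electronic energy, from the starting minimum. The computation shows a barrier of 11.0 kcal/mol for molecule A. A single starting conformer stands behind each barrier. Alongside it stand a climb of 5.8 kcal/mol to the saddle point for molecule B and a barrier of 21.9 kcal/mol for molecule C. Ranked by rising barrier: molecule B, molecule A, molecule C. The end of molecule B lies 1.0 kcal/mol above the start. The molecules differ in more than the groups next to the axis. The end minus the start of molecule C comes to 0.8 kcal/mol, and the two count as level. Each molecule has one located saddle point here, and more may exist. End minus start of molecule A comes to 0.0 kcal/mol, and the two count as level. The potential imitates ωB97M-V/def2-TZVPD.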